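`C[C@@:9]12[C@H]([N+](=O)[O-])[C@@H](C(F)(F)F)[C@@H:2]([CH:1]=[N:6]1)[N:5]=[N:7]2`

Two bonds have to break here, C9-N7 and N5-C2, and none is made from scratch. The rest is a reshuffling of bond orders: C9-N6 rises to a double bond, C2-C1 rises to a double bond, C1-N6 drops to a single bond, and N7-N5, a double bond in the reactant, ends as the triple bond of dinitrogen.

The starting material, with its labels, is `C[C@@:9]12[C@H]([N+](=O)[O-])[C@@H](C(F)(F)F)[C@@H:2]([CH:1]=[N:6]1)[N:5]=[N:7]2`. C9 carries the methyl group and is joined to N6, to N7 and to the carbon bearing the nitro group. C2 carries a hydrogen and is joined to C1, to N5 and to the carbon bearing the trifluoromethyl group. So C9 and C2 are the bridgeheads of a cage held by three two-atom bridges: N6 and C1, N7 and N5, and the two substituted carbons.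

Take the N7-N5 bridge out as `N#N` and what remains is `C[C:9]1=[N:6][CH:1]=[CH:2][C@H](C(F)(F)F)[C@H]1[N+](=O)[O-]`, a six-membered ring with C9 doubly bonded to N6 and C1 doubly bonded to C2, and with the nitro and trifluoromethyl groups on its two saturated carbons. Each breaking bond joins a bridgehead to one nitrogen of that bridge, and the two bridgeheads carry different groups.

Anyone planning to use this loss of nitrogen has three things to ask. Where on the way does the transition state lie? How high is the climb? Do the two breaking bonds go at once, or one after the other?

Bond orders are the way to follow the two bonds, and charges are IAO charges and bond orders are Wiberg bond orders in the IAO basis. As for the energies, unless something else is named, an energy here is an electronic energy at B3LYP-D3(BJ)/def2-SVP in the gas phase, and a barrier is counted from the minimum at the reactant end of the path.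

Begin near the reactant end and look at the two bonds that join the nitrogen bridge to the cage. At 5% of the stretch of the path in which the bonds change the electronic energy at B3LYP-D3(BJ)/def2-SVP in the gas phase is 2.2 kcal/mol above the minimum at the reactant end of the path, with C9-N7 at 1.61 Å (bond order 0.82), N5-C2 at 1.61 Å (0.84).

Where is the top of the climb? The transition state lies at 25% of the stretch of the path in which the bonds change, and judged by how far the bond changes have come, the transition state is early. The calculation gives the climb as a barrier in electronic energy above the minimum at the reactant end of the path at B3LYP-D3(BJ)/def2-SVP in the gas phase that comes to 6.0 kcal/mol. Right beside it stands a barrier in electronic energy above the minimum at the reactant end of the path at ωB97M-V/def2-TZVP//B3LYP-D3(BJ)/def2-SVP in the gas phase that comes to 9.4 kcal/mol.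

Now go on to the middle of the stretch and look at C9-N7 and N5-C2 once again. At 50% of the stretch of the path in which the bonds change the electronic energy at B3LYP-D3(BJ)/def2-SVP in the gas phase is 2.3 kcal/mol below the minimum at the reactant end of the path, with C9-N7 at 2.05 Å (bond order 0.26), N5-C2 at 2.08 Å (0.26).

That leaves the order of the two breaks. C9-N7 is half changed at 34% of the stretch of the path in which the bonds change, and N5-C2 is half changed at 33% of that stretch. As for the sequence, along the path N5-C2 and C9-N7 change together.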